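In `c1coc(-c2cc[n:6]cc2)c1.C[C:3](=[O:1])[O:9][OH:8]>>c1coc(-c2cc[n+:6]([O-:8])cc2)c1.C[C:3]([OH:1])=[O:9]`, the bonds to be made are N6-O8 and H8-O1, and the bonds to be broken are O8-H8 and O8-O9. As drawn, from left to right, this step is an oxidation of a pyridine at nitrogen to its N-oxide by a peracid. The pyridine, `c1coc(-c2cc[n:6]cc2)c1`, is a six-membered ring with one nitrogen, N6, which is bonded to two ring carbons and carries no hydrogen and no formal charge as drawn. The ring carbon opposite N6 bears a furan ring, a five-membered ring with one oxygen, attached through the furan carbon next to that oxygen. In the peracid, `C[C:3](=[O:1])[O:9][OH:8]`, C3 bears a methyl group, is doubly bonded to O1 and is singly bonded to O9; O9 is singly bonded to O8, and O8 carries H8. O8 passes from O9 to N6, and H8 passes from O8 to O1, the carbonyl oxygen of the same molecule. The new N6-O8 bond in `[O-:8][n+:6]1ccc(-c2ccco2)cc1` joins a formally positive N6 to a formally negative O8. In `C[C:3](=[O:9])[OH:1]`, C3-O1 drops to a single bond, with O1 now bearing the former H8, and O9-C3 rises to a double bond. Barriers from the separated molecules, in electronic energy, in the gas phase, on geometries optimised at B3LYP-D3(BJ)/def2-SVP. This step's barrier reads 14.4 kcal/mol at B3LYP/def2-SVP and 11.7 kcal/mol at B3LYP-D3(BJ)/def2-SVP, a move by -2.7 kcal/mol. In its class 58 steps are computed alike, median move -2.9 kcal/mol; eight of ten of those steps lie between -5.2 kcal/mol and -2.7 kcal/mol: this step lies at the upper edge of that span. The B3LYP-D3(BJ)/def2-SVP barrier of a next step computed alike is estimated from its B3LYP/def2-SVP barrier by adding the class's median, and 2.3 kcal/mol is the allowance: eight of ten or more of the steps counted came within the allowance. With no median added, this step's two barriers, 14.4 kcal/mol and 11.7 kcal/mol, are 2.7 kcal/mol apart; the class's median added gives a sum of 11.5 kcal/mol, 0.2 kcal/mol away: within the allowance. This step belongs to the 58 steps counted.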